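Which bonds have to be made and broken in `O=[C:2]([N:7]=[N+:9]=[N-:8])[C:5]1(c2ccoc2)CC1>>[N:8]#[N:9].O=[C:2]=[N:7][C:5]1(c2ccoc2)CC1`? Read the labels across the arrow. C5-N7 forms. C5-C2 breaks. N7-N9 breaks. That makes one new bond and two lost ones, and two other bonds change their order: C2-N7 rises to a double bond, and N9-N8 rises to a triple bond.

What are you looking at on the left? An acyl azide. C2 is the carbonyl carbon, and besides its oxygen it carries N7 on one side and C5 on the other. N7 opens the azide chain, which runs from N7 through N9 to N8, and the drawing puts a formal plus on N9 and a formal minus on N8. C5 is a quaternary carbon: it belongs to a three-membered ring, with two methylene groups as the other ring atoms, and it also carries a furan ring, joined through a carbon that does not touch the furan oxygen.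

What leaves? N9 and N8, as dinitrogen, with no formal charge on either atom. What stays behind? An isocyanate, with C2 double-bonded to the oxygen on one side and to N7 on the other.

Now count neighbours, atom by atom. N7 has two on each side of the arrow, and it swaps N9 for C5. C2 has three on the left, the oxygen, N7 and C5, and two on the right. C5 has four on both sides, and it trades C2 for N7. So C5 brings its three-membered ring and its furan along from C2 to N7, and no bond in either ring changes. All five changes belong to the same step, the one you see in the arrow. How high is the barrier of that step?

No structure was relaxed in a solvent: each number there rests on single points at the gas-phase geometries and is set against the gas phase; energies are electronic, at B3LYP-D3(BJ)/def2-SVP, the barrier counted from the minimum at the reactant end of the path; 0.5 kcal/mol or less counts as about the same. The calculation finds a barrier of 38.6 kcal/mol in the gas phase. With the conductor-like model, acetonitrile lowers the barrier by 1.5 kcal/mol; toluene lowers it by 0.9 kcal/mol. With SMD, acetonitrile lowers the barrier by 0.6 kcal/mol; toluene lowers it by 0.2 kcal/mol: the second counts as about the same as in the gas phase. For acetonitrile SMD leaves the barrier 0.9 kcal/mol above the conductor-like model's, the larger of the two gaps between the models. Charges are IAO charges. The labelled atoms are the carbonyl carbon C2, the ring carbon C5 that bears the furan, the azide nitrogen N7 on C2, the middle azide nitrogen N9 and the end nitrogen N8, and at them C5-N7 forms, C5-C2 and N7-N9 break, C2-N7 rises to a double bond and N9-N8 rises to a triple bond. Signs aside, the labelled atoms bear 0.40 e less charge at the transition state than at the reactant end of the path. Of every 100 steps computed alike whose labelled atoms bear over 0.10 e less charge, signs aside, at the transition state, acetonitrile in the conductor-like model lowers the barrier in 31, leaves it about the same in 35 and raises it in 34: this step is one of the 31 with the lower barrier; in SMD acetonitrile lowers this step's barrier. With the geometries unchanged, a better level, ωB97M-V/def2-TZVP, gives this step a gas-phase barrier of 30.9 kcal/mol.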